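`[CH2:3]=[S+:6][O-:4].C[C:5](C)=[CH:1]C(F)(F)F>>C[C:5]1(C)[CH2:3][S:6][O:4][C@H:1]1C(F)(F)F`

`[CH2:3]=[S+:6][O-:4].C[C:5](C)=[CH:1]c1ccncc1>>C[C:5]1(C)[CH2:3][S:6][O:4][C@H:1]1c1ccncc1`

As drawn, from left to right, either reaction is a 1,3-dipolar cycloaddition of a sulfine (a thiocarbonyl oxide) to an alkene.

The trifluoromethyl member and the 4-pyridyl member start from one and the same sulfine, a chain of three atoms. Its central sulfur S6 carries a formal positive charge and is joined by a double bond to the methylene carbon C3 and by a single bond to O4, which carries a formal negative charge. Each alkene has the double bond C5-C1, and C5 bears two methyl groups. In both members two bonds form: C3-C5 joins the methylene end of the sulfine to the alkene carbon with the two methyl groups, and O4-C1 joins the oxygen end to the other alkene carbon. C3-S6 drops to a single bond, C5-C1 drops to a single bond, and no bond is drawn as breaking. The one group that differs stands directly on C1, an atom that gains a bond: a trifluoromethyl group in the trifluoromethyl member, and in the 4-pyridyl member a six-membered ring with its nitrogen opposite the point of attachment. Each product is a neutral, saturated five-membered ring, running C5, C3, S6, O4, C1, with sulfur and oxygen adjacent.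

The two barriers have one kind of zero: the separated molecules; electronic energy and the level B3LYP-D3(BJ)/def2-SVP hold for every barrier here; the geometries come from the gas phase for both media; at 1.0 kcal/mol or less a gap counts as too close to call. The trifluoromethyl member comes to a barrier of 12.3 kcal/mol in the gas phase, the 4-pyridyl member to one of 10.9 kcal/mol; between the two lies a gap of 1.4 kcal/mol, the 4-pyridyl member being the lower. In a conductor-like polarizable continuum model of toluene the barrier is 13.3 kcal/mol for the trifluoromethyl member and 11.4 kcal/mol for the 4-pyridyl member; the 4-pyridyl member's is the lower by 1.9 kcal/mol. Going from the gas phase to the conductor-like model of toluene, the barrier of the trifluoromethyl member moves by +1.0 kcal/mol, that of the 4-pyridyl member by +0.5 kcal/mol; the gap between the two, counted as the 4-pyridyl member's barrier less the trifluoromethyl member's, changes from -1.4 kcal/mol to -1.9 kcal/mol, by 0.5 kcal/mol. Taking the counted pairs of the class together, 436 pairs of 356 reactions, the same change of medium moves a barrier by 1.2 kcal/mol in the median and a pair's gap by 0.3 kcal/mol, sizes without sign; eight of ten gaps move by 0.6 kcal/mol or less; where the gap is called in the gas phase, in 297 pairs, the order holds in the conductor-like model of toluene in 272, turns in none and is too close to call in 25; this pair is one of those counted. With a further pair of the class in view, the gap in the gas phase carries over to the conductor-like model of toluene as it is, within 0.6 kcal/mol in eight cases of ten; the barriers themselves move at least twice as far: 1.2 kcal/mol in the median against 0.3 kcal/mol; what is counted is how the change of medium carries through a pair, not the error of the continuum model. With 0.5 kcal/mol, the move of this pair's gap lies within the 0.6 kcal/mol that eight of ten keep; the order of the two holds, with the 4-pyridyl member the lower in the gas phase as in the conductor-like model of toluene.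

How often such an estimate holds was counted on some computed cases of the class; for further cases it may hold less often.

The def2-SVP basis is too small for the bonds of oxidised sulfur. B3LYP-D3(BJ)/def2-SVP puts the gas-phase barriers too low: on the same geometries ωB97M-V/def2-TZVP gives 24.6 kcal/mol for the trifluoromethyl member and 22.9 kcal/mol for the 4-pyridyl member.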